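`O=c1o[cH:8][cH:2][cH:9][cH:7]1.CNC(=O)[CH:1]=[CH2:3]>>CNC(=O)[C@H:1]1[C@@H:7]2C(=O)O[C@@H:8]([CH:2]=[CH:9]2)[CH2:3]1`

`O=c1o[cH:8][cH:2][cH:9][cH:7]1.C1CC1[CH:1]=[CH2:3]>>O=C1O[C@@H:8]2[CH:2]=[CH:9][C@H:7]1[C@@H:1](C1CC1)[CH2:3]2`

Read from left to right, both reactions drawn here are of one class: each is a Diels-Alder reaction of a 2-pyrone with an alkene.

The single change between the two structures is the group on C1: the methylcarbamoyl member has a methylcarbamoyl group there, joined through its carbonyl carbon and with a methyl group on its nitrogen, and the cyclopropyl member has a cyclopropyl group, joined through one carbon of its three-membered ring. That group sits directly on a reacting atom: C1 is one end of the alkene, and it gains a bond. The other end, C3, is a methylene end. The pyrone is the same in both members: a six-membered ring of five carbons and one oxygen, with a carbonyl group on the carbon beside that oxygen. Its diene runs C7, C9, C2, C8; C7 stands next to the carbonyl carbon and C8 next to the ring oxygen. In both reactions C7-C1 forms and C8-C3 forms, and no bond breaks. C1-C3, C7-C9 and C2-C8 each drop to a single bond, and C9-C2 rises to a double bond. Each product is a bridged bicyclic lactone with C7 and C8 as bridgeheads, and the group stays on C1.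

At 1.0 kcal/mol or less a gap counts as too close to call; either member's barrier starts from the separated molecules; the barriers are told in electronic energy, in the gas phase; one set of geometries, from B3LYP-D3(BJ)/def2-SVP, serves both levels.

At M06-2X/def2-TZVP the barrier is 15.2 kcal/mol for the methylcarbamoyl member and 20.1 kcal/mol for the cyclopropyl member; the gap is 4.9 kcal/mol, and the lower barrier is the methylcarbamoyl member's.

For the methylcarbamoyl member the barrier at ωB97M-V/def2-TZVP is 15.6 kcal/mol, for the cyclopropyl member it is 20.4 kcal/mol, a gap of 4.8 kcal/mol with the methylcarbamoyl member as the lower.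

Set against M06-2X/def2-TZVP, ωB97M-V/def2-TZVP moves the methylcarbamoyl member's barrier by +0.4 kcal/mol and the cyclopropyl member's by +0.3 kcal/mol; the cyclopropyl member's barrier less the methylcarbamoyl member's makes a gap of +4.9 kcal/mol before the change and of +4.8 kcal/mol after, a move of 0.1 kcal/mol.

Taking the counted pairs of the class together, 178 pairs of 125 reactions, a single barrier moves by a median of 0.3 kcal/mol, the gap of a pair by a median of 0.2 kcal/mol, signs left aside; eight of ten gaps keep within 0.4 kcal/mol; the order that is called at M06-2X/def2-TZVP, in 123 pairs, stands at ωB97M-V/def2-TZVP in 121, is turned round in none and is too close to call in 2; this pair is among those counted.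

Turning to a further pair of the class, the gap at ωB97M-V/def2-TZVP is estimated as the gap at M06-2X/def2-TZVP, plus or minus 0.4 kcal/mol in eight cases of ten; against a gap's 0.2 kcal/mol, a barrier's own median move is 0.3 kcal/mol: more, but not twice as much; what is counted is how the change of level carries through a pair, not the error of either level.

This pair's gap moves by 0.1 kcal/mol, within the 0.4 kcal/mol that eight of ten keep; and the order stands: the lower barrier is the methylcarbamoyl member's at M06-2X/def2-TZVP and at ωB97M-V/def2-TZVP.

How often such an estimate holds was counted on some computed cases of the class; for further cases it may hold less often.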